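Note to self, reading `COC[C:5](=[O:1])[C:2]1=[C:6]([CH3:8])CCCC1>>COC/[C:5]([OH:1])=[C:2]1\CCCC[C:6]1=[CH2:8]` from the left: a methoxymethyl group and the carbonyl oxygen O1 sit on C5, and C5 is joined to C2, one end of the ring double bond between C2 and C6. C6 carries the methyl carbon C8, and H8 is one of the three hydrogens on C8. As drawn, from left to right, this step is a [1,5] sigmatropic shift of hydrogen from a methyl group, cis to the carbonyl group, to the oxygen of an enone or enal, giving a dienol. The reactant's ring has six carbons: C2, C6 and four methylene groups. Walk the chain: C8, C6, C2, C5 and O1 are five atoms joined in a row, with H8 starting on C8 at one end and O1 at the other. H8-C8 breaks and H8-O1 forms. In the same step, C8-C6 rises to a double bond and C2-C5 rises to a double bond, while C6-C2 drops to a single bond and C5-O1 drops to a single bond. What is new in the product `[CH2:8]=[C:6]1CCCC/[C:2]1=[C:5](/[OH:1])COC`: C5 now bears a hydroxyl group, and the ring now carries two exocyclic double bonds, with C8 a terminal methylene. On geometries from B3LYP-D3(BJ)/def2-SVP throughout: electronic energies in the gas phase, with barriers from the reactant at its lowest located minimum. At M06-2X/def2-TZVP this step's barrier is 31.2 kcal/mol, at ωB97M-V/def2-TZVP 31.5 kcal/mol: a move by +0.3 kcal/mol. In its class 225 steps are computed alike, median move +0.5 kcal/mol; the middle eight tenths reach from +0.2 kcal/mol to +0.8 kcal/mol: this step lies inside that span. The ωB97M-V/def2-TZVP barrier of a next step computed alike is estimated from its M06-2X/def2-TZVP barrier by adding the class's median, and 0.3 kcal/mol is the allowance: eight of ten or more of the counted steps lay inside. Taken as it is, this step's barrier at M06-2X/def2-TZVP misses the one at ωB97M-V/def2-TZVP by 0.3 kcal/mol; with the median added the sum reads 31.7 kcal/mol and misses by 0.2 kcal/mol: within the allowance. This step is one of the 225 steps counted.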